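`C[N-:5][N+:4]#[C:6]C(F)(F)F.COC[N:9]=[CH2:3]`

The ring of atoms in which the bonds change has five members, C6, N4 and N5 from one reactant and N9 and C3 from the other, in the reaction `C[N-:5][N+:4]#[C:6]C(F)(F)F.COC[N:9]=[CH2:3]>>COC[N:9]1[C:6](C(F)(F)F)=[N:4][N:5](C)[CH2:3]1`. The step drawn here, read from left to right, is a 1,3-dipolar cycloaddition of a nitrile imine to an imine. The nitrile imine `C[N-:5][N+:4]#[C:6]C(F)(F)F` is a chain of three reacting atoms, with C6 at its carbon end, N4 in the middle and N5 at its nitrogen end. N4 bears a formal positive charge and N5 a formal negative charge. A trifluoromethyl group stands on C6, and a methyl group stands on N5. The imine `[CH2:3]=[N:9]COC` has a methylene end at C3, and its nitrogen, N9, carries a methoxymethyl group. The product side is one neutral molecule, `COC[N:9]1[CH2:3][N:5](C)[N:4]=[C:6]1C(F)(F)F`, in which the formal charges on N4 and N5 are absent. Two bonds are new in it. C6-N9 joins the carbon end of the chain to the imine nitrogen, and N5-C3 joins the nitrogen end of the chain to the methylene carbon. The trifluoromethyl group therefore stands on the ring carbon bonded to N9, and the methyl group on the ring nitrogen bonded to C3. The double bond N9-C3 drops to a single bond. The triple bond C6-N4 of the nitrile imine becomes a double bond in the ring. The two reaction energies told here are taken between the separate, relaxed molecules of the two sides, as the product side's energy less the reactant side's; throughout this class two molecules become one; geometries, harmonic frequencies and energies are all computed at B3LYP-D3(BJ)/def2-SVP in the gas phase; each species counts as an ideal gas at 1 atm, 298.15 K. For this step the calculation gives a reaction energy of -67.1 kcal/mol in electronic energy and of -46.3 kcal/mol in free energy: its correction is +20.8 kcal/mol. +17.1 kcal/mol is the entropy term by itself: two freely moving molecules have become one, which trades translation and rotation for vibration; beside the entropy term stands +3.7 kcal/mol of zero-point energy and thermal enthalpy. Leaving the class aside and counting all 22,021 computed steps in which two molecules become one, none larger than 28 non-hydrogen atoms, the middle one of the corrections is +18.1 kcal/mol; four in five stay between +16.1 kcal/mol and +19.7 kcal/mol; so a step of no known class is estimated by its electronic reaction energy plus 18.1 kcal/mol, with 2.0 kcal/mol as the margin. That margin comes from the classes counted, most of them cycloadditions, and does not hold for every class: many steps that join two molecules add only about 15 kcal/mol. Narrowed to this class (49 counted steps) the median correction is +19.2 kcal/mol and four in five fall between +18.1 kcal/mol and +20.5 kcal/mol; the step told here stands over that range. The finer rule puts the reaction energy in free energy of a further step of the class at its electronic reaction energy plus 19.2 kcal/mol, margin 1.3 kcal/mol (how far that range reaches from its median); such a margin covers the correction alone and says nothing of how accurate either reaction energy is. The coarser rule, worked on this step, gives -49.0 kcal/mol where the calculation has -46.3 kcal/mol: 2.7 kcal/mol apart, outside the coarser rule's margin of 2.0 kcal/mol. By the class's median, -67.1 kcal/mol plus 19.2 kcal/mol, the estimate for this step is -47.9 kcal/mol: a gap of 1.6 kcal/mol to the computed -46.3 kcal/mol, outside the class's margin of 1.3 kcal/mol; the nearer estimate is the class's.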